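Which groups sit at the reacting atoms of `O=[N+]([O-])c1ccc(/[C:2]([CH3:7])=[CH:8]/[CH:4]=[O:3])cc1>>O=[N+]([O-])c1ccc([C:2](=[CH2:7])/[CH:8]=[CH:4]\[OH:3])cc1`? The left side is the enal `[CH3:7]/[C:2](=[CH:8]\[CH:4]=[O:3])c1ccc([N+](=O)[O-])cc1`. Its aldehyde group, C4 and O3, stands on C8, and a double bond joins C8 to C2. C2 carries a para-nitrophenyl group and the methyl group of C7, and one of the three methyl hydrogens is H7.

What lies between the two atoms that exchange H7? C7 and O3 are the two ends of a chain of five heavy atoms: C7, C2, C8, C4, O3.

As drawn, from left to right, this step is a [1,5] sigmatropic shift of hydrogen from a methyl group, cis to the carbonyl group, to the oxygen of an enone or enal, giving a dienol.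

What stands on the right side? It is the dienol `[CH2:7]=[C:2](/[CH:8]=[CH:4]\[OH:3])c1ccc([N+](=O)[O-])cc1`. C7 is a methylene end, and O3 is the oxygen of a hydroxyl group on C4. As drawn, C2 and O3 stand cis across the C8-C4 double bond. Each side of the step is one molecule.

Which bonds to H7 are new, and which are gone? H7-O3 forms and H7-C7 breaks.

What becomes of the chain between them? C7-C2 rises to a double bond, and C8-C4 rises to a double bond. C2-C8 drops to a single bond, and C4-O3 drops to a single bond.

The class is one in which one molecule becomes another; a reaction energy here is the product side's energy less the reactant side's, taken between the reactant and the product, each at its lowest located minimum; everything here is at B3LYP-D3(BJ)/def2-SVP in the gas phase, the geometries and harmonic frequencies too; free energies are for ideal gases at 298.15 K, each species at 1 atm. A correction of +1.0 kcal/mol leads from this step's reaction energy of 8.8 kcal/mol in electronic energy to 9.8 kcal/mol in free energy. +0.6 kcal/mol is the entropy term by itself: with the count of molecules unchanged, translation carries over and rotation nearly so; zero-point energy and thermal enthalpy make up the other +0.4 kcal/mol of the correction. Over all 14,077 computed steps in which one molecule becomes another, whatever their class, none larger than 26 non-hydrogen atoms, the corrections have their median at 0.0 kcal/mol; -1.7 kcal/mol to +2.8 kcal/mol holds four in five; for any such step of a class not counted here the electronic reaction energy stands as the estimate; margin 2.8 kcal/mol. In this one class 153 steps are counted: median correction +1.3 kcal/mol, four fifths of them between +0.9 kcal/mol and +1.9 kcal/mol; this step's own correction lies inside that range. The reaction energy in free energy of a further step of this class is estimated by its electronic reaction energy plus 1.3 kcal/mol, the margin being 0.6 kcal/mol, that range's farthest reach from its median; the two margins come from how far the corrections scatter; the error of the level itself is in neither. Here the rule by the count of molecules leaves 8.8 kcal/mol as it stands, and the calculation gives 9.8 kcal/mol: a gap of 1.0 kcal/mol, inside that rule's margin of 2.8 kcal/mol. By the class's median, 8.8 kcal/mol plus 1.3 kcal/mol, the estimate for this step is 10.1 kcal/mol: a gap of 0.3 kcal/mol to the computed 9.8 kcal/mol, inside the class's margin of 0.6 kcal/mol; of the two the class's rule lands nearer.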